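On seeing `CC` and `C=C(C)[N@@H+](C)[O-]`, the forecaster thought of the oxide oxygen and of the hydrogen that it has to take. The forecaster reasoned that ethane offers a hydrogen with no acidity and no activating group beside the carbon. It reasoned further that substitution at a vinylic carbon should be intrinsically difficult.

What do the drawn structures ask for? The labelled reaction is `C[CH3:1].C=[C:4](C)[N@@H+:5](C)[O-:3]>>C=[C:4](C)[CH2:1]C.C[NH:5][OH:3]`. O3-H1 forms and C1-H1 breaks. C1-C4 forms and N5-C4 breaks. The products are `C=C(C)CC` and `CNO`. The reacting atoms make a ring of five atoms at the transition state.

How high did the forecaster expect the barrier to be? The forecaster argued that the five-membered arrangement would force a bent hydrogen transfer and an awkward approach of the two carbons. It thought that the basic oxide oxygen and the positive charge on nitrogen should help somewhat. The forecaster concluded that the barrier should lie among those it recalled for insertions into alkane carbon-hydrogen bonds.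

What lengths did it expect? The forecaster pictured the hydrogen transfer as well under way, with the breaking bond to hydrogen clearly stretched. It reasoned that the ethane carbon would need carbanion-like or radical-like character before it could bond to the vinylic carbon. The forecaster thought that the bond to nitrogen should be noticeably stretched, since the departure of nitrogen would free the vinylic carbon. It expected that bond to be short of fully broken, because it judged the reaction strongly exothermic.

Where did it expect the transition state to lie? The forecaster assumed a partly cleaved bond to nitrogen and a new carbon-carbon bond still long. The forecaster inferred that the transition state should be early.

The RGD1 data set gives the saddle point and the energies: electronic energies at B3LYP-D3/TZVP in the gas phase, each side as the set optimised it, each molecule on its own. Ours, on the set's geometries, are the bond orders (Wiberg, IAO basis) and the IAO charges, at B3LYP-D3(BJ)/def2-SVP. The set assigned the saddle point to this reaction with a trained classifier, and it reports no path followed from it at a DFT level.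

What does the bond to hydrogen look like at the saddle point? The optimised structure has a C1-H1 distance of 1.72 Å at the transition state. On this length, the forecast of 1.40 Å for C1-H1 was 0.32 Å too short. The hydrogen's new partner stands close by, with an O3-H1 distance of 1.03 Å.

And the bond to nitrogen? The calculation finds an N5-C4 distance of 1.56 Å. The forecast of 1.95 Å for N5-C4 was 0.39 Å too long. The two carbons that are to be joined show a C1-C4 distance of 2.20 Å.

How far has each bond changed in bond order? For the two bonds to hydrogen: C1-H1 has made 82% of its change in bond order, and O3-H1 has made 76% of its change in bond order. For the two bonds at C4: C1-C4 has made 41% of its change in bond order, and N5-C4 has made 11% of its change in bond order. The bond orders themselves can be set side by side: the bond order of C1-H1 at the transition state, 0.18, is smaller than that of N5-C4, 0.81. Over all of them, the four forming and breaking bonds have made 52% of their change in bond order on average at the transition state. As to where the saddle point stands between the two sides, the blind forecast that the transition state would be early does not hold: this is a central transition state.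

How do the two sides compare in energy? The computed result is a -19.7 kcal/mol reaction energy. The way back has a reverse barrier above the separate products that comes to 73.5 kcal/mol.

How high is the forward climb? In the calculation the saddle point has a barrier above the separate reactants that comes to 53.8 kcal/mol. For the height, the blind forecast of 62.0 kcal/mol for the barrier was 8.2 kcal/mol too high.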